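`CC(C)[C:2]1=[C:4](Cl)[C:8](=[O:7])[C:6](=[O:10])[O:1]1>>CC(C)[C:2]([C:4](Cl)=[C:8]=[O:7])=[O:1].[C-:6]#[O+:10]`

`CCO[C:2]1=[C:4](Cl)[C:8](=[O:7])[C:6](=[O:10])[O:1]1>>CCO[C:2]([C:4](Cl)=[C:8]=[O:7])=[O:1].[C-:6]#[O+:10]`

The pair shown is made of two reactions of a single class: from left to right as drawn, a loss of carbon monoxide from a furan-2,3-dione to an alpha-oxoketene each time.

Both reactions share the same ring and the same bond changes. On the left-hand side of the isopropyl member and of the ethoxy member stands one molecule: a five-membered ring of O1, C2, C4, C8 and C6, with chlorine on C4, O7 double-bonded to C8 and O10 double-bonded to C6. On the right-hand side stand two molecules. One is an open chain: O1 on C2, then C4 with its chlorine, then C8 and O7. The other is carbon monoxide, made of C6 and O10. Two bonds are gone on the right: O1-C6 and C6-C8. The right-hand side has no bond between atoms that were apart on the left. O1-C2 rises to a double bond, C4-C2 drops to a single bond, C8-C4 rises to a double bond, and C6-O10 rises to a triple bond. The one group that differs stands on C2: in the isopropyl member it is isopropyl, bound through carbon, and in the ethoxy member it is ethoxy, bound through oxygen. On both sides the group sits directly on an atom whose bonds change: on the left on the ring carbon between O1 and C4, on the right on the chain carbon that carries O1 and C4.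

In the solvent model no structure is relaxed again: reactants and products stand as optimised in the gas phase; the level B3LYP-D3(BJ)/def2-SVP and electronic energy are common to the four reaction energies; for both members the reaction energy is taken between the separate, relaxed molecules of the two sides, right-hand side less left-hand side; which member has the lower, that is the more negative, reaction energy is said only for differences above 1.0 kcal/mol.

The isopropyl member's reaction energy in the gas phase amounts to 25.3 kcal/mol, the ethoxy member's to 13.4 kcal/mol: a difference of 11.9 kcal/mol, and the ethoxy member lies lower.

The isopropyl member has a reaction energy of 26.6 kcal/mol in a conductor-like polarizable continuum model of toluene, the ethoxy member one of 15.2 kcal/mol: the ethoxy member is lower in reaction energy by 11.4 kcal/mol.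

The difference, the ethoxy member's reaction energy less the isopropyl member's, is itself a reaction energy: that of a formal exchange, the ethoxy member's reaction run forwards and the isopropyl member's run backwards.

On going from the gas phase to the conductor-like model of toluene the reaction energy of the isopropyl member shifts by +1.3 kcal/mol, the one of the ethoxy member by +1.8 kcal/mol: the difference goes from -11.9 kcal/mol to -11.4 kcal/mol, a change of 0.5 kcal/mol.

For this class the count runs over 341 pairs, which draw on 235 reactions: one reaction energy shifts by 0.9 kcal/mol and a pair's difference by 0.2 kcal/mol (median sizes); in eight pairs out of ten the difference changes by 0.5 kcal/mol at most; of 196 pairs with a lower member in the gas phase, that member is still the lower in the conductor-like model of toluene in 190, the other one in none, and the call is too close in 6; that count includes this pair.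

For one more pair from the class, take the difference as it stands in the gas phase and use that value in the conductor-like model of toluene: eight pairs out of ten stay within 0.5 kcal/mol; in 190 of the 196 ranked pairs the lower member stays the same; single reaction energies are shifted at least twice as much, 0.9 kcal/mol against 0.2 kcal/mol in the median; the counts compare one setting with the other and give no verdict on the continuum model.

This pair: a change of 0.5 kcal/mol in the difference, within the 0.5 kcal/mol that covers eight pairs in ten; the ethoxy member stays the lower member, in the gas phase and in the conductor-like model of toluene.

How often such an estimate holds was counted on some computed cases of the class; for further cases it may hold less often.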